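`CO[CH2:5][CH2:7][NH:8]C=O`

Note to self, start at the reacting atoms: C5 is a methylene carrying the methoxy oxygen, C7 is the methylene next to it, and N8 on C7 carries one hydrogen and the formyl group: `CO[CH2:5][CH2:7][NH:8]C=O>>O=C[NH+:8]=[CH-:7].CO[CH3:5]`. In this step, as in every member of its class, a carbon-hydrogen bond forms, a carbon-carbon bond breaks, a carbon-hydrogen bond breaks and a carbon-nitrogen single bond becomes a double bond; the members are steps that start from one molecule, all from two public data sets and recomputed here. Of a structure only the changing bonds, and which of them have an atom in common, decide on membership; 10 non-hydrogen atoms is the largest member's size. The reactant `CO[CH2:5][CH2:7][NH:8]C=O` is a formamide with a methoxyethyl chain on nitrogen. C5 and C7 are the two carbons of that chain, and H7 is one of the two hydrogens on C7. C7-H7 breaks, C5-H7 forms, and C5-C7 breaks in the same step. C7-N8 rises to a double bond. At the saddle point H7, C5 and C7 form a three-membered ring, with N8 outside it. Two molecules come out. `CO[CH3:5]` is dimethyl ether: C5 is now a methyl group on the oxygen, with the former H7 as its third hydrogen. `[CH-:7]=[NH+:8]C=O` is the other fragment: C7 bears a single hydrogen and a formal negative charge, and N8, doubly bonded to it, bears a formal positive charge besides its hydrogen and the formyl group. Electronic energies in the gas phase, barriers from the minimum at the reactant end of the path; both levels on geometries from B3LYP-D3(BJ)/def2-SVP. This step's barrier reads 97.6 kcal/mol at M06-2X/def2-TZVP and 97.0 kcal/mol at ωB97M-V/def2-TZVP, a move by -0.6 kcal/mol. In its class, 94 steps computed alike, the same change comes to -0.3 kcal/mol in the median and to between -1.1 kcal/mol and +1.1 kcal/mol in eight of ten: this step lies inside that span. A small median move, -0.3 kcal/mol: the allowance is what to mind; the barrier at ωB97M-V/def2-TZVP of a next step computed alike is estimated by its barrier at M06-2X/def2-TZVP with the class's median added, give or take 1.4 kcal/mol: it held in eight of ten or more of these steps. On this step itself the barrier at M06-2X/def2-TZVP lies 0.6 kcal/mol from the one at ωB97M-V/def2-TZVP; the median added brings it to 97.3 kcal/mol, 0.3 kcal/mol away: within the allowance. This step is itself among the 94 steps counted.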